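`c1ccc(O[C:2]([CH:3]=[C:7]=[O:5])=[O:4])cc1.C[CH:1]=[O:10]>>C[C@@H:1]1[O:4][C:2](Oc2ccccc2)=[CH:3][C:7](=[O:5])[O:10]1`

`Fc1ccccc1[C:2]([CH:3]=[C:7]=[O:5])=[O:4].C[CH:1]=[O:10]>>C[C@H:1]1[O:4][C:2](c2ccccc2F)=[CH:3][C:7](=[O:5])[O:10]1`

The two reactions shown share their class: either one, taken from left to right as drawn, is a [4+2] cycloaddition of an alpha-oxoketene with a carbonyl compound to a 1,3-dioxin-4-one.

Both reactions have the same aldehyde partner, in which C1 carries a methyl group and is double-bonded to O10. Beside it on the left-hand side of each stands a chain of O4, C2, C3, C7 and O5, with double bonds between O4 and C2, between C3 and C7, and between C7 and O5. The right-hand side of each is one molecule holding a six-membered ring with two oxygen atoms. That ring runs from C1 through O4, C2, C3, C7 and O10 back to C1, and O5 stands outside it on C7. The right-hand side has two bonds that the left-hand side lacks: O4-C1 forms and C7-O10 forms, and these close the ring. O4-C2, C3-C7 and C1-O10 each drop to a single bond, and C2-C3 rises to a double bond. The one change from member to member is the group on C2. In the phenoxy member, an oxygen atom stands on C2 and carries a phenyl ring. In the 2-fluorophenyl member, a carbon atom of the phenyl ring stands directly on C2, and the fluorine sits on the adjacent ring carbon. On the left-hand side, C2 bears this group alongside O4 and C3; on the right-hand side, C2 is the ring atom between O4 and C3 and bears the group outside the ring. C2 is an atom whose bonds change, so on both sides the group stands directly on such an atom.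

One definition serves both members: right-hand side less left-hand side, taken between the separate, relaxed molecules of the two sides; what is compared throughout is the reaction energy at B3LYP-D3(BJ)/def2-SVP in the gas phase; the same structures, optimised at B3LYP-D3(BJ)/def2-SVP, are used for both kinds of energy, and the harmonic frequencies come from that level; lower means more negative or less positive, and a lower member is named only where the two differ by more than 1.0 kcal/mol; the conditions behind a free energy are an ideal gas at 1 atm for each molecule, and 298.15 K; two molecules end as one in both reactions: translation and rotation are given up for vibration, a loss of entropy that the free energy counts and the electronic energy does not. The phenoxy member's reaction energy in electronic energy amounts to -22.0 kcal/mol, the 2-fluorophenyl member's to -33.7 kcal/mol; the 2-fluorophenyl member's reaction energy is the lower of the two, by 11.7 kcal/mol. For the reaction energy in free energy the calculation returns -2.9 kcal/mol for the phenoxy member and -14.0 kcal/mol for the 2-fluorophenyl member: a difference of 11.1 kcal/mol, and the 2-fluorophenyl member lies lower. The difference, the 2-fluorophenyl member's reaction energy less the phenoxy member's, is what a formal exchange would cost or give: the 2-fluorophenyl member's reaction forwards together with the phenoxy member's backwards. Between electronic energy and free energy the shifts in reaction energy are +19.1 kcal/mol for the phenoxy member, +19.7 kcal/mol for the 2-fluorophenyl member: the difference goes from -11.7 kcal/mol to -11.1 kcal/mol, a change of 0.6 kcal/mol. In this class, where 824 pairs of 468 reactions are counted, this change of the kind of energy shifts a reaction energy by 19.7 kcal/mol and the difference within a pair by 0.4 kcal/mol, median sizes; in eight pairs out of ten the difference changes by at most 0.8 kcal/mol; ranking is possible in electronic energy for 551 pairs: in free energy the ranking comes out the same in 498, opposite in 3, too close to call in 50; this pair is part of that count. If the pair is a new one of this class, carry the difference in electronic energy over unchanged; eight times out of ten the difference in free energy lies within 0.8 kcal/mol of that; the lower member stays the lower in 498 of 551 pairs that can be ranked; single reaction energies are shifted at least twice as much, 19.7 kcal/mol against 0.4 kcal/mol in the median; the counts compare one setting with the other and give no verdict on the harmonic treatment. The rule, applied to this pair, misses by 0.6 kcal/mol, within the 0.8 kcal/mol allowed; and the 2-fluorophenyl member keeps the lower reaction energy from electronic energy to free energy.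

How often such an estimate holds was counted on some computed cases of the class; for further cases it may hold less often.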